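Which bonds change in `C/[N:6]=[N+:5](\C)[N-:9]C(=O)C(F)(F)F.N#CC[C:4]#[CH:7]>>C[N:6]1[N:5](C)[N:9](C(=O)C(F)(F)F)[C:4](CC#N)=[CH:7]1`, and what barrier does the calculation give for this step?

Two bonds have to be made, N6-C7 and N9-C4, and no bond has to be broken outright. Two others lose bond order as drawn: N6-N5 drops to a single bond and C7-C4 drops to a double bond. N5-N9 is drawn as a single bond on both sides.

Start with the nitrogen partner, `C/[N:6]=[N+:5](\C)[N-:9]C(=O)C(F)(F)F`. Its chain runs N6, N5, N9. N6 carries a methyl group and is drawn with a double bond to N5. N5 carries the other methyl group and the formal positive charge. N9 carries the formal negative charge and the trifluoroacetyl group, bonded through its carbonyl carbon. N6 and N9 are the two ends of the chain, and the new bonds start from them.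

The other partner, `[CH:7]#[C:4]CC#N`, is a terminal alkyne. C7 is the end carbon and carries the hydrogen. C4 carries a methylene group, and that methylene group carries the cyano group. The cyano group takes no part: its triple bond stands unchanged in `CN1C=C(CC#N)N(C(=O)C(F)(F)F)N1C`.

Pairing the ends gives the connectivity. N6 goes to C7, the carbon with the hydrogen, and N9 goes to C4, the carbon with the methylene group. Walking round the product gives N6, N5, N9, C4, C7 and back to N6, so a five-membered ring closes, with three nitrogens and two carbons. All three nitrogens of that ring carry a substituent: methyl on N6, methyl on N5, trifluoroacetyl on N9. The formal charges of the nitrogen partner are absent from the product as drawn, and the one double bond in the ring is C7-C4. At the saddle point of this step the reacting atoms N6, N5, N9, C4 and C7 form a ring.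

No structure was relaxed in a solvent: each number there rests on single points at the gas-phase geometries and is set against the gas phase; energies are electronic, at B3LYP-D3(BJ)/def2-SVP, the barrier counted from the complex of the two partners; 0.5 kcal/mol or less counts as about the same.

The computed step has a barrier of 15.7 kcal/mol in the gas phase.

The conductor-like model lowers the barrier by 0.3 kcal/mol in acetonitrile and lowers it by 0.1 kcal/mol in toluene: both count as about the same as in the gas phase.

SMD lowers the barrier by 0.1 kcal/mol in acetonitrile and lowers it by 0.4 kcal/mol in toluene: both count as about the same as in the gas phase.

The conductor-like model and SMD lie within 0.5 kcal/mol of each other in the barrier, for each solvent.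

Charges are IAO charges.

The labelled atoms are N6, N5 and N9 of the nitrogen chain and C4 and C7 of the alkyne: N6-C7 and N9-C4 form there, N6-N5 drops to a single bond, C7-C4 drops to a double bond, and N5-N9 is drawn single on both sides.

The labelled atoms bear 0.24 e less charge, whatever its sign, at the transition state than at the reactant end of the path.

Take 100 steps computed alike whose labelled atoms bear over 0.10 e less charge, signs aside, at the transition state: acetonitrile in the conductor-like model lowers the barrier in 31 of them, leaves it about the same in 35 and raises it in 34; this step is among the 35 with about the same barrier; in SMD acetonitrile leaves this step's barrier about the same.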